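`COc1cccc([C:9](=[O:7])[CH2:3][SiH:5](C)C)c1>>COc1cccc([C:9]([O:7][SiH:5](C)C)=[CH2:3])c1`

`Cc1cccc([C:9](=[O:7])[CH2:3][SiH:5](C)C)c1>>Cc1cccc([C:9]([O:7][SiH:5](C)C)=[CH2:3])c1`

Taken from left to right as drawn, each of the two reactions is a 1,3-shift of a silyl group from carbon to oxygen.

The single change between the two structures is one ring substituent: the methoxy member carries a methoxy group at the ring position where the methyl member carries a methyl group. On the left-hand side of each reaction stands a ketone: the carbonyl carbon C9 bears the double-bonded oxygen O7, the benzene ring and the methylene carbon C3, and C3 bears a dimethylsilyl group through its silicon atom Si5. On the right-hand side stands a silyl enol ether: C9 bears the ring, O7 and a terminal methylene carbon C3, and O7 bears Si5. The right-hand side has the new bond Si5-O7, and Si5-C3 is gone. C3-C9 rises to a double bond, and C9-O7 drops to a single bond. The changed group sits further off on both sides, on neither an atom whose bonds change nor a neighbour of one. Its ring carbon stands meta to the ring carbon that bears C9.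

One definition serves both members: right-hand side less left-hand side, taken between the reactant and the product, each at its lowest located minimum; the level B3LYP-D3(BJ)/def2-SVP and the gas phase are common to the four reaction energies; lower means further towards the negative; at 1.0 kcal/mol or less apart, two reaction energies are too close to call; the four numbers rest on the structures optimised at B3LYP-D3(BJ)/def2-SVP, on which the harmonic frequencies are computed at the same level; the conditions behind a free energy are an ideal gas at 1 atm for each molecule, and 298.15 K.

The methoxy member's reaction energy in electronic energy amounts to -5.4 kcal/mol, the methyl member's to -6.1 kcal/mol; the two differ by 0.7 kcal/mol: too close to call.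

In free energy the reaction energy of the methoxy member is -5.1 kcal/mol and that of the methyl member -6.4 kcal/mol; the difference comes to 1.3 kcal/mol, and the lower value belongs to the methyl member.

The methyl member's reaction energy less the methoxy member's equals the energy of an exchange on paper, in which the methyl member's reaction runs forwards and the methoxy member's backwards.

As the kind of energy changes, the methoxy member's reaction energy shifts by +0.3 kcal/mol, the methyl member's by -0.3 kcal/mol; the difference was -0.7 kcal/mol and becomes -1.3 kcal/mol: a change of 0.6 kcal/mol.

From 185 reactions of this class 196 pairs were formed and counted: one reaction energy shifts by 0.5 kcal/mol and a pair's difference by 0.6 kcal/mol (median sizes); in eight pairs out of ten the difference changes by 1.2 kcal/mol at most; ranking is possible in electronic energy for 145 pairs: in free energy the ranking comes out the same in 136, opposite in none, too close to call in 9; the pairs counted for the class include this pair.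

If a further pair from the class is to be judged, carry the difference in electronic energy over unchanged; eight times out of ten the difference in free energy lies within 1.2 kcal/mol of that; of the 145 ranked pairs the ranking survives in 136; for a single reaction energy the median shift, 0.5 kcal/mol, is not above the 0.6 kcal/mol by which a difference changes; the 1.2 kcal/mol reflects how the differences scatter, not how accurate the harmonic treatment is.

Carried over unchanged, this pair's difference would be off by 0.6 kcal/mol, within the 1.2 kcal/mol allowed; the call is too close in electronic energy; in free energy the lower reaction energy belongs to the methyl member.

How often such an estimate holds was counted on some computed cases of the class; for further cases it may hold less often.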